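`O=C1C[N:4]=[CH:9]N1`

The ring in which the bonds change consists of three atoms at the saddle point, N4, C9 and H9, and the reaction that contains it is `O=C1C[N:4]=[CH:9]N1>>O=C1C[NH+:4]=[C-:9]N1`. The steps of one class all share one pattern of changing bonds between the same elements; in this step a hydrogen-nitrogen bond forms and a carbon-hydrogen bond breaks; the members are steps that start from one molecule, taken from two public data sets and computed anew. For the class it counts which bonds change and which of them share an atom, nothing else in the molecule; no member has more than 9 non-hydrogen atoms. The reactant `O=C1C[N:4]=[CH:9]N1` is a five-membered ring of three carbons and two nitrogens. Starting from the carbonyl carbon, which bears the exocyclic oxygen, the ring runs through a methylene carbon, then an imine nitrogen, then a carbon carrying one hydrogen, then a nitrogen with a hydrogen of its own, which closes the ring as the nitrogen of an amide group. The imine nitrogen is N4, with a double bond to C9 and a single bond to the methylene carbon. C9 carries H9 and stands between the two ring nitrogens. In this step C9-H9 breaks and N4-H9 forms. These two bonds share H9, and the atoms at their far ends, N4 and C9, are bonded directly to each other. In the product `O=C1C[NH+:4]=[C-:9]N1`, N4 bears the former H9 and a formal positive charge, while C9 has lost its hydrogen and bears a formal negative charge. In this class one molecule passes through the saddle point; level, geometries and harmonic frequencies: B3LYP-D3(BJ)/def2-SVP, gas phase; both barriers count from the minimum at the reactant end of the path. Zero-point energy is what a molecule's vibrations keep at absolute zero; a barrier takes in its change from starting point to saddle point. This step's barrier is 71.1 kcal/mol in electronic energy and 67.6 kcal/mol with zero-point energy: a correction of -3.5 kcal/mol. -3.7 kcal/mol is the median correction over 197 of the class's steps, and -4.3 kcal/mol to -3.2 kcal/mol holds four in five of them; the step told here lies inside that range. With only the electronic barrier of a further step in hand: take off 3.7 kcal/mol, keep 0.6 kcal/mol as margin; at least four of five counted steps lay inside. On this step the rule predicts 67.4 kcal/mol, the calculation finds 67.6 kcal/mol, 0.2 kcal/mol away, inside the margin.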